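Start with the bonds that have to be made and broken in `O=[S:8]1CCCC1.Fc1c(F)c(F)c([C:5](=[O:1])[O:6][OH:3])c(F)c1F>>O=[S:8]1(=[O:3])CCCC1.Fc1c(F)c(F)c([C:5]([OH:1])=[O:6])c(F)c1F`: S8-O3 forms, H3-O1 forms, O3-H3 breaks and O3-O6 breaks. What do you see in the two molecules? On one side, a sulfur sits in a ring of five atoms with four carbons and bears one oxygen. On the other, an aryl ring with five fluorine atoms carries the peracid group. What passes from one molecule to the other? O3 goes over to S8, and H3 leaves O3 for O1, the carbonyl oxygen of the same peracid. On the acid side, O6-C5 rises to a double bond and C5-O1 drops to a single bond.

As drawn, from left to right, this step is an oxidation of a sulfoxide to a sulfone by a peracid. The barrier is computed for the neutral sulfoxide and the neutral peracid in the gas phase, so it gives no rate, and this step alone does not show how a sulfoxide compares with its sulfide.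

So what do you quote as the barrier of this step? How high is it, and does that number stay put when you change the kind of energy, the level or the medium? Before any number, fix the ground: here the level is ωB97M-V/def2-TZVP//B3LYP-D3(BJ)/def2-SVP in the gas phase, energies are told in electronic energy and a barrier is measured from the complex of the two partners, save where something else is named. The calculation places the saddle point at a 19.7 kcal/mol barrier above the complex of the two partners, in electronic energy at ωB97M-V/def2-TZVP//B3LYP-D3(BJ)/def2-SVP in the gas phase.

Now go through the kinds of energy. Include zero-point energy and you arrive at a 19.3 kcal/mol barrier above the complex of the two partners, in electronic energy with zero-point energy at ωB97M-V/def2-TZVP//B3LYP-D3(BJ)/def2-SVP in the gas phase. The next quantity is the heat taken up at constant pressure on passing from the state where the barrier is counted to the saddle point. For this step you get an 18.7 kcal/mol barrier above the complex of the two partners, in enthalpy at ωB97M-V/def2-TZVP//B3LYP-D3(BJ)/def2-SVP in the gas phase. And free energy? You find a 20.6 kcal/mol barrier above the complex of the two partners, in free energy (harmonic, 1 atm) at ωB97M-V/def2-TZVP//B3LYP-D3(BJ)/def2-SVP in the gas phase. Treat the low modes after Grimme and the figure becomes a 20.1 kcal/mol barrier above the complex of the two partners, in free energy (low modes after Grimme, 1 atm) at ωB97M-V/def2-TZVP//B3LYP-D3(BJ)/def2-SVP in the gas phase. What does the standard state do? The harmonic treatment gives a 20.6 kcal/mol barrier above the complex of the two partners, in free energy (harmonic, 1 M) at ωB97M-V/def2-TZVP//B3LYP-D3(BJ)/def2-SVP in the gas phase, and the Grimme treatment gives a 20.1 kcal/mol barrier above the complex of the two partners, in free energy (low modes after Grimme, 1 M) at ωB97M-V/def2-TZVP//B3LYP-D3(BJ)/def2-SVP in the gas phase.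

Now hold the geometries still and change the method. What does each level give? With the saddle point and the minima on both sides kept as optimised at B3LYP-D3(BJ)/def2-SVP, the barrier in electronic energy above the complex of the two partners in the gas phase comes to 10.3 kcal/mol at B3LYP-D3(BJ)/def2-SVP, 13.2 kcal/mol at PBE0-D3(BJ)/def2-SVP, 19.4 kcal/mol at ωB97X-D/def2-SVP and 19.7 kcal/mol at ωB97M-V/def2-TZVP. Set each against the level of the geometries. With B3LYP-D3(BJ)/def2-SVP as the reference, PBE0-D3(BJ)/def2-SVP//B3LYP-D3(BJ)/def2-SVP gives a barrier, counted from the complex of the two partners, that is 2.9 kcal/mol higher, in electronic energy in the gas phase. For the next one, with B3LYP-D3(BJ)/def2-SVP as the reference, ωB97X-D/def2-SVP//B3LYP-D3(BJ)/def2-SVP gives a barrier, counted from the complex of the two partners, that is 9.1 kcal/mol higher, in electronic energy in the gas phase.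

Last, what does a surrounding continuum do to the barrier? At B3LYP-D3(BJ)/def2-SVP, in electronic energy, a conductor-like polarizable continuum model of acetonitrile in place of the gas phase moves the barrier, counted from the complex of the two partners, by 0.5 kcal/mol: the two values count as about the same. With the other model of that medium, at B3LYP-D3(BJ)/def2-SVP, in electronic energy, the SMD (solvation model based on density) continuum model of acetonitrile in place of the gas phase raises the barrier, counted from the complex of the two partners, by 1.1 kcal/mol. Turn to the second medium: at B3LYP-D3(BJ)/def2-SVP, in electronic energy, a conductor-like polarizable continuum model of toluene in place of the gas phase moves the barrier, counted from the complex of the two partners, by 0.1 kcal/mol: the two values count as about the same. And with its other model, at B3LYP-D3(BJ)/def2-SVP, in electronic energy, the SMD (solvation model based on density) continuum model of toluene in place of the gas phase moves the barrier, counted from the complex of the two partners, by 0.1 kcal/mol: the two values count as about the same.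

Where does the step lead? The step has a -65.0 kcal/mol reaction energy between the minima at the two ends of the path, in electronic energy at B3LYP-D3(BJ)/def2-SVP in the gas phase. The path shows a -79.4 kcal/mol reaction energy between the minima at the two ends of the path, in electronic energy at ωB97M-V/def2-TZVP//B3LYP-D3(BJ)/def2-SVP in the gas phase.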